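In `Br[C:4]([CH:6]=[CH2:1])=[CH2:2]` the bromine sits on C4, an inner carbon bonded to the methylene end C2, while the other inner carbon, C6, bears hydrogen and is bonded to the methylene end C1. In `C[C:3](C=O)=[CH2:5]` the carbon C3 carries a methyl group and a formyl group, and its partner C5 is a bare methylene end. The two molecules combine as drawn: `Br[C:4]([CH:6]=[CH2:1])=[CH2:2].C[C:3](C=O)=[CH2:5]>>C[C@:3]1(C=O)[CH2:1][CH:6]=[C:4](Br)[CH2:2][CH2:5]1`. As drawn, from left to right, this step is a Diels-Alder reaction. Two bonds form, C1-C3 and C2-C5, so a six-membered ring closes. C1-C6, C4-C2 and C3-C5 each drop to a single bond, and C6-C4 rises to a double bond that still bears the bromine. The transition state in question is exo, with the formyl group s-cis to the reacting C3-C5 double bond.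

The forecaster reasoned that the formyl group would activate the dienophile by lowering its frontier orbital energy. It reasoned that the methyl group on the same carbon would make C3 a fully substituted centre, and that this centre should cost energy as it pyramidalises. The forecaster thought the bromine should deactivate the diene only mildly. It expected a barrier somewhat above that of an activated dienophile with one substituent. The forecaster judged that the reaction should be strongly exothermic because two pi bonds become two sigma bonds and a six-membered ring is built. It assumed that the quaternary carbon and the bromovinyl unit would not alter that release of energy much.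

The setting, unless another is named: electronic energy, ωB97M-V/def2-TZVP//B3LYP-D3(BJ)/def2-SVP, the gas phase, with a barrier measured from the separated molecules. For the saddle point the calculation finds a barrier of 19.4 kcal/mol at ωB97M-V/def2-TZVP//B3LYP-D3(BJ)/def2-SVP in the gas phase, in electronic energy, above the separated molecules. The blind forecast of 20.0 kcal/mol for the barrier in electronic energy above the separated molecules at ωB97M-V/def2-TZVP//B3LYP-D3(BJ)/def2-SVP in the gas phase came out 0.6 kcal/mol too high, which counts as a hit.

This is one number among several for the same saddle point. The next kind of energy gives a barrier of 21.1 kcal/mol at ωB97M-V/def2-TZVP//B3LYP-D3(BJ)/def2-SVP in the gas phase, in electronic energy with zero-point energy, above the separated molecules. Enthalpy comes in as a barrier of 20.4 kcal/mol at ωB97M-V/def2-TZVP//B3LYP-D3(BJ)/def2-SVP in the gas phase, in enthalpy, above the separated molecules. The step to free energy brings a barrier of 34.0 kcal/mol at ωB97M-V/def2-TZVP//B3LYP-D3(BJ)/def2-SVP in the gas phase, in free energy (harmonic, 1 atm), above the separated molecules. The treatment of low modes after Grimme gives each vibration an entropy between that of a harmonic oscillator and that of a free rotor, closer to the rotor the softer the vibration, while zero-point energy and enthalpy stay harmonic. With that treatment the calculation has a barrier of 34.7 kcal/mol at ωB97M-V/def2-TZVP//B3LYP-D3(BJ)/def2-SVP in the gas phase, in free energy (low modes after Grimme, 1 atm), above the separated molecules. A change of standard state brings a barrier of 32.1 kcal/mol at ωB97M-V/def2-TZVP//B3LYP-D3(BJ)/def2-SVP in the gas phase, in free energy (harmonic, 1 M), above the separated molecules and a barrier of 32.8 kcal/mol at ωB97M-V/def2-TZVP//B3LYP-D3(BJ)/def2-SVP in the gas phase, in free energy (low modes after Grimme, 1 M), above the separated molecules.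

The path ends with a -39.3 kcal/mol reaction energy at ωB97M-V/def2-TZVP//B3LYP-D3(BJ)/def2-SVP in the gas phase, in electronic energy, between the minima at the two ends of the path. Beside it stands a -36.4 kcal/mol reaction energy at B3LYP-D3(BJ)/def2-SVP in the gas phase, in electronic energy, between the minima at the two ends of the path. The energy balance of the step comes to a -44.8 kcal/mol reaction energy at ωB97M-V/def2-TZVP//B3LYP-D3(BJ)/def2-SVP in the gas phase, in electronic energy, between the separate, relaxed molecules of the two sides. For the reaction energy, the blind forecast of -40.0 kcal/mol for the reaction energy in electronic energy between the separate, relaxed molecules of the two sides at ωB97M-V/def2-TZVP//B3LYP-D3(BJ)/def2-SVP in the gas phase came out 4.8 kcal/mol too high.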